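Here is the step we will work through today: `CC(=O)[C@@H:6]([C:9]#[C:5]C)[O:1][S:8]C>>CC(=O)[CH:6]=[C:9]=[C:5](C)[S@@:8](C)=[O:1]`. What comes to mind first when you see it? The forecaster pictured the electrons moving around a ring of five atoms in one coordinated sweep.

The step drawn here, read from left to right, is a [2,3]-sigmatropic rearrangement of a propargylic sulfenate to an allenyl sulfoxide.

You can read the rest off the drawing. O1 links S8 to C6, and C6 carries the acetyl group and the alkyne carbon C9. S8 keeps its methyl group, and C5 keeps its own. C5-S8 forms and C6-O1 breaks. C9-C6 rises to a double bond, O1-S8 rises to a double bond, and C5-C9 drops to a double bond.

What would the saddle point look like? The forecaster reasoned that the sulfur lone pair would begin to engage C5 while the carbon-oxygen bond was only partly loosened. It expected the forming bond to be long and the breaking bond to be moderately stretched.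

And the acetyl group on C6? The forecaster thought that its carbonyl would stabilise the developing double bond between C6 and C9. It also reasoned that the group would pull density away from C6 and make loosening the carbon-oxygen bond slightly more costly.

Now look at the sulfur end. The forecaster argued that a strong sulfur-oxygen double bond should make the step clearly downhill and pull the transition state toward the reactant side. It reasoned that reshaping the alkyne into an allene should keep the transition state from being very early. The forecaster concluded that the transition state should stand roughly midway. The forecaster judged the barrier from these same effects.

Now to the energies. The level is ωB97M-V/def2-TZVP//B3LYP-D3(BJ)/def2-SVP in the gas phase, the energies are given in electronic energy with zero-point energy and a barrier is counted from the reactant at its lowest located minimum, unless something else is named. Start with the two ends of the step, where the calculation places a reaction energy of -5.0 kcal/mol between the reactant and the product, each at its lowest located minimum, in electronic energy with zero-point energy at ωB97M-V/def2-TZVP//B3LYP-D3(BJ)/def2-SVP in the gas phase. How high is the climb between them? The barrier in electronic energy with zero-point energy above the reactant at its lowest located minimum in the gas phase, always with the saddle point and the minima on both sides as optimised at B3LYP-D3(BJ)/def2-SVP, comes to 15.8 kcal/mol at B3LYP-D3(BJ)/def2-SVP, 17.7 kcal/mol at B3LYP/6-31G(d), 18.6 kcal/mol at PBE0-D3(BJ)/def2-SVP, 14.5 kcal/mol at PBE0-D3(BJ)/def2-TZVP and 21.3 kcal/mol at ωB97M-V/def2-TZVP. The blind forecast of 17.0 kcal/mol for the barrier in electronic energy with zero-point energy above the reactant at its lowest located minimum at ωB97M-V/def2-TZVP//B3LYP-D3(BJ)/def2-SVP in the gas phase lies 4.3 kcal/mol under the calculated value.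

Next, the geometry. The computed path takes the breaking bond from C6-O1 at 1.44 Å at the reactant end of the path to C6-O1 at 2.00 Å at the transition state. The forecast of 1.98 Å for C6-O1 is 0.02 Å shorter than the calculated value and counts as a hit.

What about the forming bond? Its goal is C5-S8 at 1.88 Å at the product end of the path, and the optimised saddle point has C5-S8 at 2.59 Å at the transition state. The forecast of 2.45 Å for C5-S8 is 0.14 Å shorter than the calculated value and counts as a hit.

Lengths tell you only part of the story, so you also want the electronic side. Charges are IAO charges and bond orders are Wiberg bond orders in the IAO basis, at B3LYP-D3(BJ)/def2-SVP. Oxygen comes first: O1 carries -0.50 e on O1 at the reactant end of the path and -0.65 e on O1 at the transition state. Its neighbour S8 carries 0.34 e on S8 at the reactant end of the path and 0.63 e on S8 at the transition state.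

Which bond orders does the saddle point have? You find a C5-S8 bond order of 0.23 and a C6-O1 bond order of 0.40. Around the ring stand a C9-C6 bond order of 1.36, an O1-S8 bond order of 1.15 and a C5-C9 bond order of 2.43.

How far along are the two bonds drawn as changing? C5-S8 has covered 30% of the way to its product bond order, and C6-O1 has covered 58% of the way to its product bond order. The saddle point has a synchronicity of 0.69 at the transition state. On average the two forming and breaking bonds stand at 44% of their change in bond order at the transition state. The blind forecast that the transition state would be central holds: the saddle point is central.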